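I start with the drawing: `C/[N+:9]([CH2-:5])=[CH:8]\[C:3](C)=O.CCO[C:1]#[CH:7]>>CCO[C:1]1=[CH:7][CH2:5][N:9](C)[C@H:8]1[C:3](C)=O`. C8 carries an acetyl group, with C3 as its carbonyl carbon. N9 carries a methyl group and holds the formal positive charge. C5 is a bare methylene end with the formal negative charge. On the other molecule, C1 carries an ethoxy group and C7 carries only hydrogen.

As drawn, from left to right, this step is a 1,3-dipolar cycloaddition of an azomethine ylide to an alkyne.

Partner A is `[CH2-:5]/[N+:9](C)=[CH:8]/[C:3](C)=O`, which bears C3, C5, C8 and N9, and partner B is `[CH:7]#[C:1]OCC`, which bears C1 and C7.

What has to change? I read two new bonds: C8-C1 forms and C5-C7 forms. C1-C7 is triple on the left and double on the right, and C8-N9 is double on the left and single on the right. The product has a five-membered ring.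

Here is what a forecaster expected from these structures. The forecaster reasoned that the acetyl group would pull electron density out of partner A, which would concentrate its empty frontier orbital on C5. It reasoned that the ethoxy group would push density into partner B and make C7 its most nucleophilic site. The forecaster concluded that partner B feeding partner A should be the controlling interaction and that it should sit in the C5-C7 pairing. It concluded that C5-C7 should be further along than C8-C1 at the transition state. The forecaster expected a short C5-C7 and a clearly longer C8-C1 there. The forecaster judged that this match between the partners should lower the barrier.

Now I go to the transition state. How long are the two forming bonds? The optimised structure has 2.43 Å for C8-C1 and 2.42 Å for C5-C7 at the transition state. On the first of these, the forecast of 2.55 Å for C8-C1 turned out 0.12 Å too long, which counts as a hit. The forecast of 2.15 Å for C5-C7 turned out 0.27 Å too short. For scale, I set beside them C8-C1 measuring 1.52 Å at the product end of the path and C5-C7 measuring 1.51 Å.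

I need one convention for the next question. Charges are IAO charges and bond orders are Wiberg bond orders in the IAO basis, at B3LYP-D3(BJ)/def2-SVP.

How far has each new bond come? C8-C1 stands at 21% of its change in bond order at the transition state, and C5-C7 stands at 23% of its change in bond order. The blind forecast that C5-C7 would be further along than C8-C1 at the transition state does not hold: C5-C7 and C8-C1 are about equally far along at the transition state. The pair shows a synchronicity of 0.96 at the transition state. And the alkyne? The structure shows a bond order of 2.50 for C1-C7 at the transition state.

Where does that place the saddle point on the path? This is an early transition state. Along the path the bonds change in one stage. The saddle point itself has a single imaginary frequency of 334i cm-1.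

Now I turn to energies. The level is ωB97M-V/def2-TZVP//B3LYP-D3(BJ)/def2-SVP in the gas phase, the energies are given in free energy (harmonic, 1 M) and a barrier is counted from the complex of the two partners, unless something else is named.

What does it cost to bend each partner into shape? The electronic distortion energy of partner B at B3LYP-D3(BJ)/def2-SVP in the gas phase, 9.2 kcal/mol, is larger than that of partner A, 6.4 kcal/mol. Against that cost stands an electronic interaction energy of -14.6 kcal/mol between the two distorted partners at the transition state at B3LYP-D3(BJ)/def2-SVP in the gas phase.

How high is the climb? The step has a barrier that comes to 11.8 kcal/mol above the complex of the two partners, in free energy (harmonic, 1 M) at ωB97M-V/def2-TZVP//B3LYP-D3(BJ)/def2-SVP in the gas phase. The blind forecast of 13.5 kcal/mol for the barrier in free energy (harmonic, 1 M) above the complex of the two partners at ωB97M-V/def2-TZVP//B3LYP-D3(BJ)/def2-SVP in the gas phase turned out 1.7 kcal/mol too high, which counts as a hit.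

Where does the step end? I finish with a reaction energy of -68.8 kcal/mol between the minima at the two ends of the path, in free energy (harmonic, 1 M) at ωB97M-V/def2-TZVP//B3LYP-D3(BJ)/def2-SVP in the gas phase.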